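`FC(F)(F)[C@H:7]([CH2:5][CH:8]=[CH2:3])[C:4](c1ccccc1)=[CH2:9]`

A: Begin with the ring of six reacting atoms at the saddle point, C3, C8, C5, C7, C4 and C9, a boat, in the reaction `FC(F)(F)[C@H:7]([CH2:5][CH:8]=[CH2:3])[C:4](c1ccccc1)=[CH2:9]>>FC(F)(F)/[CH:7]=[C:4](\c1ccccc1)[CH2:9][CH2:3][CH:8]=[CH2:5]`.

B: Read the reactant to me as a chain. What is joined to what?

A: C3 is a methylene end, double-bonded to C8. C8 is singly bonded to the methylene carbon C5, C5 to C7, and C7 to C4. C4 then carries a double bond to C9, the second methylene end.

B: Six carbons in a row, with a double bond at each end of the row. Where are the substituents?

A: C7 bears the trifluoromethyl group and one hydrogen, and it is a stereocentre as drawn. C4 bears the phenyl group.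

B: Which single bond is lost, and what takes its place?

A: C5-C7 breaks, the bond in the middle of the row, and the two methylene ends meet: C3-C9 forms.

B: And the two double bonds?

A: C3-C8 drops to a single bond, and C8-C5 rises to a double bond. On the other side of the row, C4-C9 drops to a single bond, and C7-C4 rises to a double bond.

B: That is a Cope rearrangement. What does the drawn product look like?

A: It is an open chain again. C5 is now the methylene end, double-bonded to C8. C8 is joined to C3, C3 to C9, and C9 to C4. The double bond between C4 and C7 carries the phenyl group at C4 and the trifluoromethyl group at C7. The stereocentre at C7 is gone, and every carbon keeps its hydrogens as drawn.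

B: How high is the barrier to that boat?

A: Energies are electronic, at B3LYP-D3(BJ)/def2-SVP; the barrier is counted from the minimum at the reactant end of the path; each number in a solvent rests on single points at the gas-phase geometries and is set against the gas phase; 0.5 kcal/mol or less counts as about the same. The calculation finds a barrier of 37.3 kcal/mol in the gas phase.

B: Acetonitrile lowers the barrier by 0.6 kcal/mol in the conductor-like model and lowers it by 1.1 kcal/mol in SMD.

A: Toluene lowers the barrier by 0.3 kcal/mol in the conductor-like model and lowers it by 0.8 kcal/mol in SMD: the first counts as about the same as in the gas phase.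

B: In the conductor-like model the barrier comes out about the same in acetonitrile and in toluene: 0.3 kcal/mol apart.

A: Charges are IAO charges.

B: The labelled atoms are C3, C8, C5, C7, C4 and C9 as drawn: at them C3-C9 forms, C5-C7 breaks, C8-C5 and C7-C4 rise to double bonds, and C3-C8 and C4-C9 drop to single bonds.

A: Signs aside, the labelled atoms bear about as much charge at the transition state as at the reactant end of the path. Take 100 steps computed alike whose labelled atoms bear about as much charge, signs aside, at the transition state: acetonitrile in the conductor-like model lowers the barrier in 51 of them, leaves it about the same in 33 and raises it in 16; this step is among the 51 with the lower barrier; in SMD acetonitrile lowers this step's barrier. On the same geometries the more reliable ωB97M-V/def2-TZVP gives this step a gas-phase barrier of 45.3 kcal/mol.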